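How high is the barrier here? Turn to the drawing: `c1c[c:5]([OH:1])[c:9]([cH:2]c1/C=C/C(O)=O)-[c:6]1[cH:12]c2c(C(C)(CCC2(C)C)C)[cH:11][c:4]1[O:10][CH2:7]CCCC`

You see a benzene ring carrying a pentyloxy chain and a fused saturated six-membered ring with methyl groups, bonded through C6-C9 to another benzene ring with an acrylic acid chain. Your moving part is C6-C9. No bond forms or breaks: this is a rotation around the bond that joins two aromatic rings, through the flat form. Fix the ring on C6 in your mind and let the ring on C9 swing. The origin of the energies and structures is a neural network potential, OrbMol v2.

A forecaster saw only the drawing and the motion. It noted that each ring carried one oxygen beside the axis and that the flat form placed these oxygens on opposite sides, each facing a hydrogen. It judged this the easier planar passage, yet still charged an oxygen-against-hydrogen clash on each edge, eased somewhat by stretching of the central bond and bending of the rings. It set aside the fused ring and the acrylic acid chain as too remote to matter. It then reasoned that the hydroxyl hydrogen bonded to the ether oxygen in the starting form, and that losing this bond added to the barrier, with regained conjugation between the rings paying some of it back. For the start it pictured a twist somewhat wider than in plain biphenyl, held short of perpendicular by that same hydrogen bond.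

What did the calculation find? Energies are gas-phase electronic energy, measured from the starting form. It gives an 8.0 kcal/mol barrier. The path started from a single starting conformer. On the barrier the forecaster offered 14.0 kcal/mol, which is 6.0 kcal/mol too high. The end minus the start comes to 0.0 kcal/mol, and the two count as level.

Which atoms meet on the way? Next to the axis, C4 bears an ether oxygen, C12 bears a hydrogen, C5 bears a hydroxy group and C2 bears a hydrogen. At the transition state C4 faces C2 and C12 faces C5. At the transition state the torsion angle C4-C6-C9-C5 comes to 178°. How far do the rings turn? In the first minimum the angle between the two ring planes is about 50°, at the saddle point 2°, in the second minimum about 60°. For the twist at the start the forecast stood at 58°, about 8° too wide. Does the axis respond? In the first minimum C6-C9 is 1.49 Å, at the saddle point 1.51 Å, in the second minimum 1.49 Å. Which contacts mark the passage? At the transition state, where C4 meets C2, O10···H2 is down to 1.93 Å. On the edge where C12 faces C5, the closest contact at the saddle point is H12···O1 at 1.95 Å. Keep in mind where these numbers come from. The potential imitates ωB97M-V/def2-TZVPD. What else moves? O10-C4 turns as well on the way. And the other passage? Only this passage was computed, not the one that brings C4 past C5.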